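The forecaster could see the structures, the bonds that change, the level and the medium, and it could see no number of the calculation. The drawing it had was this: `FC(F)(c1ccccc1C(N1CC[N:1](CCC1)[C@H](C(=O)O)C)=O)F.[CH3:7][Cl:6]>>C[C@@H](C(=O)O)[N@@+:1]1([CH3:7])CCCN(C(=O)c2ccccc2C(F)(F)F)CC1.[Cl-:6]`

The drawing shows an SN2 attack on an alkyl halide by a tertiary amine. Two bonds change: N1-C7 forms and C7-Cl6 breaks. N1 is a ring nitrogen, and it carries a carbon that bears a methyl group and a carboxylic acid group.

What barrier should such a step have? The forecaster reasoned that two neutral molecules would become a separated charge pair. It thought the height would depend on the attraction within that developing pair. The forecaster judged N1 to be fairly nucleophilic. The branched carbon on N1 should hamper the attack somewhat, and the acid should slightly reduce the donor ability of the nitrogen. Against this, the forecaster expected the acid proton to turn toward the departing chloride. That contact should stabilise the transition state substantially, since the chlorine would carry much negative charge there. The forecaster concluded that the net effect would be a barrier below that of a simple tertiary amine with chloromethane.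

What should the two changing bonds look like at the saddle point? The forecaster pictured a late transition state with the carbon-chlorine bond stretched well beyond its normal length. It expected the forming N1-C7 bond to remain clearly longer than a finished ammonium bond, since the branched substituent should keep it from being short.

Now the height of the barrier. The source of the structures and energies is a neural network potential named OrbMol v2. Values are gas-phase electronic energy, measured from the partners' complex, except where stated. The calculation yields a barrier of 32.9 kcal/mol. The blind forecast of 25.0 kcal/mol for the barrier was 7.9 kcal/mol too low. A single initial conformer stands behind the barrier.

How much bonding and charge has shifted at the saddle point? Charges and Wiberg bond orders are from GFN2-xTB. The optimised saddle point shows a bond order of 0.47 for N1-C7 at the transition state and a bond order of 0.44 for C7-Cl6. Between the two partners, the substrate has given up charge at the saddle point, and the chloromethane has taken up charge at the saddle point.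

Next come the distances, with the carbon-chlorine bond taken up here. The optimised structures have C7-Cl6 of length 1.79 Å at the path's reactant end and C7-Cl6 measuring 2.40 Å at the saddle point. The guess of 2.35 Å for C7-Cl6 lay 0.05 Å too short.

On the nitrogen side, the computed structures show N1-C7 measuring 1.89 Å at the transition state and N1-C7 measuring 1.50 Å at the product end of the path. The blind forecast of 2.00 Å for N1-C7 at the saddle point lay 0.11 Å too long. The potential imitates ωB97M-V in def2-TZVPD.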